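Student: How high is the barrier for this acyl shift, and what does its transition state look like?

Tutor: Let us begin with what a forecaster could see and what it could not. It had the drawn structures, the list of bonds that change, the level and the medium. It had no energy, no length and no bond order from the calculation. The starting molecule is `C[C:5](=O)[O:9][CH2:3][O:4]O`. The acetyl carbon C5 is bonded to O9, O9 to the methylene carbon C3, and C3 to O4, which carries the hydroxyl oxygen of the hydroperoxide. The products are `[O:9]=[CH2:3]` and `C[C:5](=O)[O:4]O`. Reading the two sides against each other, C5-O4 forms. C5-O9 breaks and C3-O4 breaks. C3-O9 rises to a double bond. The four reacting atoms C5, O9, C3 and O4 close a ring of four atoms at the transition state.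

From this the forecaster reasoned about the barrier as follows. It thought that the carbonyl group makes C5 open to attack by the lone pairs of O4. It reasoned that C3, bearing two oxygens, should readily become a carbonyl carbon once O4 has left. Against this, the forecaster argued that a ring of four atoms would give poor orbital overlap, so it expected a barrier that is not small. On the look of the transition state, the forecaster thought that the two breaking bonds and the forming bond are coupled, so it expected a central saddle point. On the lengths, it expected C3-O4 to start as an ordinary single bond and to be the more stretched of the two breaking bonds. The forecaster assumed that C5-O9 starts shorter as an ester bond, and it expected this bond to be stretched somewhat less.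

Now to the calculation, geometry before energy. In the optimised reactant the ester bond shows a C5-O9 distance of 1.34 Å at the reactant end of the path, and at the saddle point it shows a C5-O9 distance of 1.93 Å at the transition state. For this bond, the forecast of 1.80 Å for C5-O9 was 0.13 Å too short, which counts as a hit. The bond from the methylene carbon to the peroxide oxygen begins with a C3-O4 distance of 1.37 Å at the reactant end of the path, and the optimised saddle point has a C3-O4 distance of 1.78 Å at the transition state. The forecast of 1.90 Å for C3-O4 was 0.12 Å too long, which counts as a hit. But the guess that C3-O4 would be the more stretched of the two breaking bonds does not hold: C5-O9 is stretched more. The bond that closes the peracid has a C5-O4 distance of 1.71 Å, on its way to a C5-O4 distance of 1.35 Å at the product end of the path.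

How far have the bonds come in electronic terms? A word on the terms: by bond order is meant the Wiberg bond order in the IAO basis, by charge the IAO charge, at B3LYP-D3(BJ)/def2-SVP. By that count, C5-O4 has covered 50% of the way to its product bond order at the transition state, and C5-O9 has covered 72% of the way to its product bond order. For the third bond, C3-O4 has covered 54% of the way to its product bond order. Over the whole ring, on average the three forming and breaking bonds stand at 59% of their change in bond order, and the ring has a synchronicity of 0.89 at the transition state. Along the path itself, the path runs in one stage. As to where the saddle point lies, the blind forecast that the transition state would be central holds: the saddle point is central.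

That leaves your question about the height. The convention is this: energies are given in electronic energy at ωB97M-V/def2-TZVP//B3LYP-D3(BJ)/def2-SVP in the gas phase, unless something else is named, and a barrier is counted from the minimum at the reactant end of the path. Between its two ends the step has a reaction energy in electronic energy between the minima at the two ends of the path at ωB97M-V/def2-TZVP//B3LYP-D3(BJ)/def2-SVP in the gas phase that comes to 13.1 kcal/mol. One functional yields a 58.3 kcal/mol barrier in electronic energy above the minimum at the reactant end of the path at M06-2X/def2-TZVP//B3LYP-D3(BJ)/def2-SVP in the gas phase. The reference method arrives at a 54.8 kcal/mol barrier in electronic energy above the minimum at the reactant end of the path at ωB97M-V/def2-TZVP//B3LYP-D3(BJ)/def2-SVP in the gas phase. Set against that number, the blind forecast of 35.0 kcal/mol for the barrier in electronic energy above the minimum at the reactant end of the path at ωB97M-V/def2-TZVP//B3LYP-D3(BJ)/def2-SVP in the gas phase was 19.8 kcal/mol too low.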